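`C=C[N:7]=[N+:1]=[N-:9].CC(=O)[C:8]#[CH:3]`

We have two bonds to make, N7-C3 and N9-C8, and we write them into the reaction as drawn: `C=C[N:7]=[N+:1]=[N-:9].CC(=O)[C:8]#[CH:3]>>C=C[n:7]1[n:1][n:9][c:8](C(C)=O)[cH:3]1`. The step drawn here, read from left to right, is a 1,3-dipolar cycloaddition of an azide to an alkyne. On this board nothing is drawn as a bond that breaks: every atom of the two partners stays joined to its old neighbours.

Let us walk along the left-hand molecule. The chain N7, N1, N9 is the azide: N1 carries the formal positive charge, N9 carries the formal negative charge, and N7 holds the vinyl group. In the other partner, C8 and C3 are joined by the triple bond; C3 carries the hydrogen and C8 carries the acetyl group. So the labels fix the pairing: N7, with its vinyl group, goes to C3, the carbon with the hydrogen, and the terminal N9 goes to C8, the carbon with the acetyl group.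

The product is drawn with a ring of five atoms. Going round it we meet N7, N1, N9, C8 and C3, and then N7 again. The vinyl group stays on N7, the acetyl group stays on C8, and C3 keeps its hydrogen.

What we want now is a walk along the path, from the reactant end to the product end, with these atoms in view. We want to know where the transition state lies, how high it stands and how far the forming bonds have come there. Some conventions go on the board at this point: unless something else is named, barriers are counted from the complex of the two partners and given in electronic energy, in the gas phase, at B3LYP-D3(BJ)/def2-SVP. Also, by bond order is meant the Wiberg bond order in the IAO basis, by charge the IAO charge.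

Our eyes go to N7-C3 and N9-C8: 4% of the way along the stretch of the path in which the bonds change, the electronic energy at B3LYP-D3(BJ)/def2-SVP in the gas phase lies 12.6 kcal/mol above the complex of the two partners; N7-C3 measures 2.38 Å (bond order 0.10), N9-C8 measures 2.64 Å (0.06).

Where does the transition state lie? The transition state is reached at 33% of the stretch of the path in which the bonds change.

How high does it stand? For that climb we have a barrier that comes to 18.3 kcal/mol above the complex of the two partners, in electronic energy at B3LYP-D3(BJ)/def2-SVP in the gas phase. Beside it stands a barrier that comes to 21.7 kcal/mol above the complex of the two partners, in electronic energy at ωB97M-V/def2-TZVP//B3LYP-D3(BJ)/def2-SVP in the gas phase.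

How far have the forming bonds come at that point? At the transition state the two forming bonds stand, on average, at 22% of their change in bond order; under 40% counts as early and over 60% as late, so it is early; the per cent of the stretch measures something else, the place on the way. Along the path the bonds change in one stage.

Back to N7-C3 and N9-C8, the two bonds that close the ring: 97% of the way along the stretch of the path in which the bonds change, the electronic energy at B3LYP-D3(BJ)/def2-SVP in the gas phase lies 48.1 kcal/mol below the complex of the two partners; N7-C3 measures 1.45 Å (bond order 1.16), N9-C8 measures 1.44 Å (1.22). From the point at 97% of that stretch the energy has 23.2 kcal/mol yet to fall to the minimum at the product end of the path. The step as a whole has a reaction energy that comes to -71.3 kcal/mol between the minima at the two ends of the path, in electronic energy at B3LYP-D3(BJ)/def2-SVP in the gas phase.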